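`C[C:8](=O)[N+:6](O)([O-:5])[CH:7](C)[OH:9]`

Two bonds break, N6-C7 and H9-O9. One bond forms, O5-H9. That is my list, and I start from it.

I look at the reactant, `C[C:8](=O)[N+:6](O)([O-:5])[CH:7](C)[OH:9]`. N6 carries a formal positive charge and four substituents: the acetyl carbon C8, a hydroxyl group, the negatively charged O5, and C7. C7 bears a methyl group and the hydroxyl oxygen O9, and O9 holds H9. The proton H9 has to travel from O9 to O5. O5 is then a hydroxyl oxygen and the formal charges on N6 and O5 are gone.

Now C7. Once N6-C7 breaks, C7 leaves with O9. C7-O9 rises to a double bond. That fragment is `CC=O`. What stays is `C[C:8](=O)[N:6](O)[OH:5]`, with two hydroxyl groups on N6 and the acetyl group still attached. One molecule gives two.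

The step is clear to me. Now the questions. How high is the saddle point above the reactant minimum? How far does that number depend on the level chosen?

I need a convention here: what follows is electronic energy at B3LYP-D3(BJ)/def2-SVP in the gas phase wherever nothing else is named, with each barrier counted from the minimum at the reactant end of the path.

For the geometry's own level I write down a barrier of 4.4 kcal/mol in electronic energy above the minimum at the reactant end of the path at B3LYP-D3(BJ)/def2-SVP in the gas phase. On the product side the calculation gives a reaction energy in electronic energy between the minima at the two ends of the path at B3LYP-D3(BJ)/def2-SVP in the gas phase that comes to -12.1 kcal/mol.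

I keep those structures and take the other levels as single points, one name at a time. I begin with the level that lacks the dispersion term, which yields a barrier of 4.2 kcal/mol in electronic energy above the minimum at the reactant end of the path at B3LYP/def2-SVP//B3LYP-D3(BJ)/def2-SVP in the gas phase. Set against the starting value, in electronic energy in the gas phase, the change from B3LYP-D3(BJ)/def2-SVP to B3LYP/def2-SVP//B3LYP-D3(BJ)/def2-SVP moves the barrier, counted from the minimum at the reactant end of the path, by 0.2 kcal/mol, which counts as about the same.

Next level, with another basis set as well. Here I find a barrier of 7.0 kcal/mol in electronic energy above the minimum at the reactant end of the path at M06-2X/def2-TZVP//B3LYP-D3(BJ)/def2-SVP in the gas phase. As for the shift, in electronic energy in the gas phase, the change from B3LYP-D3(BJ)/def2-SVP to M06-2X/def2-TZVP//B3LYP-D3(BJ)/def2-SVP raises the barrier, counted from the minimum at the reactant end of the path, by 2.6 kcal/mol.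

One level remains, and it returns a barrier of 7.5 kcal/mol in electronic energy above the minimum at the reactant end of the path at ωB97M-V/def2-TZVP//B3LYP-D3(BJ)/def2-SVP in the gas phase. For this one, in electronic energy in the gas phase, the change from B3LYP-D3(BJ)/def2-SVP to ωB97M-V/def2-TZVP//B3LYP-D3(BJ)/def2-SVP raises the barrier, counted from the minimum at the reactant end of the path, by 3.1 kcal/mol.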